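Study notes, one ring closure. What the forecaster could see: the structures, the bonds that change, the level, the medium and what was asked. What it could not see: any number of the calculation. So start where it started, with the drawing.

The step as drawn: `Cl/[CH:7]=[CH:9]/[CH:8]=[CH:5]/CCC[CH:1]=[CH2:3]>>Cl[C@H:7]1[CH2:3][C@@H:1]2CCC[C@H:5]2[CH:8]=[CH:9]1`.

As drawn, from left to right, this step is an intramolecular Diels-Alder reaction.

Read the labels along the open chain. C7 carries the chlorine and is double-bonded to C9. C9 is joined by a single bond to C8, and C8 is double-bonded to C5. From C5 three methylene groups run to C1, and C1 is double-bonded to the terminal carbon C3. C5-C1 forms and C7-C3 forms. C8-C9 rises to a double bond, while C5-C8 drops to a single bond, C9-C7 drops to a single bond and C1-C3 drops to a single bond. The product has a six-membered ring with the chlorine on it, fused to a five-membered ring that holds the three methylene groups. The saddle point on this path has a trans ring fusion.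

Then the reasoning from the drawing alone. The forecaster reasoned that the partners were electronically unbiased. The forecaster judged the chlorine on C7 a weak perturbation. The forecaster concluded that any imbalance between the two new bonds would be geometric. The chain should hold C1 close to C5, so C5-C1 should be somewhat shorter than C7-C3 at the transition state. The forecaster argued that C7 would meet C3 with more freedom and a little more hindrance. With nothing to activate the alkene, the barrier should be that of an unactivated thermal reaction. The chain should help a little. The forecaster expected an extended ground state to pay for folding into a reactive arrangement. A trans junction between the rings should demand something of the new ring as well. The forecaster pictured both new bonds midway at the saddle point and expected a central transition state.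

Energies next. The setting, unless another is named: electronic energy, PBE0-D3(BJ)/def2-TZVP//B3LYP-D3(BJ)/def2-SVP, the gas phase, with a barrier measured from the reactant at its lowest located minimum. How far does a continuum medium move the climb? The barrier, counted from the reactant at its lowest located minimum, moves by 0.0 kcal/mol on the way from the gas phase into the SMD (solvation model based on density) continuum model of acetonitrile, at B3LYP-D3(BJ)/def2-SVP, in electronic energy: the two values count as about the same. The barrier, counted from the reactant at its lowest located minimum, moves by 0.0 kcal/mol on the way from the gas phase into the SMD (solvation model based on density) continuum model of toluene, at B3LYP-D3(BJ)/def2-SVP, in electronic energy: the two values count as about the same.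

Now the height itself. On the geometries optimised at B3LYP-D3(BJ)/def2-SVP, the saddle point's and those of the minima on both sides, the barrier in electronic energy above the reactant at its lowest located minimum in the gas phase comes to 23.1 kcal/mol at B3LYP-D3(BJ)/def2-SVP, 25.7 kcal/mol at M06-2X/6-311+G(d,p), 27.7 kcal/mol at ωB97M-V/def2-TZVP, 26.7 kcal/mol at ωB97X-D/def2-SVP and 22.7 kcal/mol at PBE0-D3(BJ)/def2-TZVP. The blind forecast of 25.0 kcal/mol for the barrier in electronic energy above the reactant at its lowest located minimum at PBE0-D3(BJ)/def2-TZVP//B3LYP-D3(BJ)/def2-SVP in the gas phase turned out 2.3 kcal/mol too high. Beyond the saddle point lies the product, with a reaction energy that comes to -38.7 kcal/mol between the reactant and the product, each at its lowest located minimum, in electronic energy at PBE0-D3(BJ)/def2-TZVP//B3LYP-D3(BJ)/def2-SVP in the gas phase.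

Back to the saddle point and its geometry. The optimised structure has C5-C1 measuring 2.20 Å at the transition state. The forecast of 2.20 Å for C5-C1 turned out exactly right, which counts as a hit. The other new bond appears as C7-C3 measuring 2.25 Å. The forecast of 2.35 Å for C7-C3 turned out 0.10 Å too long, which counts as a hit. For scale, the path finishes with C5-C1 measuring 1.53 Å at the product end of the path and C7-C3 measuring 1.53 Å.

Now bond orders. Charges are IAO charges and bond orders are Wiberg bond orders in the IAO basis, at B3LYP-D3(BJ)/def2-SVP. The bond order of C5-C1 at the transition state, 0.36, and that of C7-C3, 0.37, are about the same. In the old four-carbon stretch the saddle point shows C8-C9 with a bond order of 1.39 at the transition state, C5-C8 with a bond order of 1.47 and C9-C7 with a bond order of 1.47. The alkene end has C1-C3 with a bond order of 1.51.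

The shape of the path comes next. The path runs in one stage, and along the path C7-C3 and C5-C1 change together. The structure carries a synchronicity of 0.99 at the transition state. C7-C3 and C5-C1 are about equally far along at the transition state. On average the two forming bonds stand at 36% of their change in bond order at the transition state. The blind forecast that the transition state would be central does not hold: the transition state is early.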